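`[RhH:1]<-1(<-[CH2:6]=[CH:5]1[C@@H]1[C@H]([C@H](OC(C)C)C=C(C1)C(=O)O)NC(=O)C)(<-[P:3](C(C)C)(C(C)C)C(C)C)(<-[C-:4]#[O+])<-[C-]#[O+]`

The organic partner is a cyclohexene ring carrying a carboxylic acid on its ring alkene, an isopropoxy group, an acetamido group and a vinyl group, and the vinyl group, C5 and C6, sits side-on on rhodium, Rh1, as drawn here: `[RhH:1]<-1(<-[CH2:6]=[CH:5]1[C@@H]1[C@H]([C@H](OC(C)C)C=C(C1)C(=O)O)NC(=O)C)(<-[P:3](C(C)C)(C(C)C)C(C)C)(<-[C-:4]#[O+])<-[C-]#[O+]>>[Rh:1]([C@@H:5]([C@H]1CC(C(O)=O)=C[C@H]([C@@H]1NC(=O)C)OC(C)C)[CH3:6])(<-[C-:4]#[O+])(<-[C-]#[O+])<-[P:3](C(C)C)(C(C)C)C(C)C`. What happens here is a hydride shift from rhodium to the end carbon of a bound alkene. C5 is the vinyl carbon attached to the ring, and C6 is its terminal methylene. In the starting complex Rh1 bears triisopropylphosphine and two carbon monoxide ligands. H1 sits directly on Rh1 beside them, C4 marks one carbonyl carbon, and P3 marks the phosphorus. The energies and geometries are those of OrbMol v2, a neural network potential. By the drawing, C6-H1 forms, and Rh1-H1 and Rh1-C6 break. The end drawing puts C5 on Rh1 as an alkyl carbon, with C6 as a methyl group on it, and the ring with its acid, ether and amide comes through unchanged. This is a single step of the cycle, from a complex taken as already formed. The alkene starts turned across the bond from Rh1 to H1 and must line up on the way. Forms with the ligands rearranged were not computed.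

The drawing leaves several questions open. Does H1 stay firmly on Rh1 up to the saddle point, or has it already gone over to C6? Do both vinyl carbons keep hold of the metal at that point, and how much of the alkene survives? Do the phosphine and the carbonyl ligands take part in the shift? What does the step cost, and which way does the energy go?

Rh1-H1 runs from 1.56 Å at the start to 1.61 Å at the transition state. C6-H1 moves from 1.63 Å at the saddle point to 1.09 Å at the end. Rh1-C6 is 2.23 Å in the transition structure, and Rh1-C5 stands at 2.13 Å at the transition state. The angle C5-Rh1-H1 is 76° in the transition state. C5-C6 moves from 1.40 Å through 1.43 Å in the transition state to 1.53 Å. Rh1-P3 moves from 2.35 Å at the start to 2.38 Å at the transition state. OrbMol v2 approximates ωB97M-V/def2-TZVPD, and a small network taught at this level on like steps corrected its electronic energies. Rh1-C4 runs from 1.94 Å at the start to 1.92 Å in the transition structure and to 1.88 Å at the end. Counting starts at the starting minimum, in gas-phase electronic energy. The forward step carries a 12.5 kcal/mol barrier. The path started from a single starting conformer. Zero-point energy is not part of the electronic energies, and a hydrogen moves in this step. The second minimum sits 8.2 kcal/mol below the first, which leaves a barrier that comes to 20.7 kcal/mol for the way back.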